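Which bonds have to be made and broken in `C[C:7](C)=[S+:9][O-:5].O=[N+]([O-])c1ccc([C:8]#[CH:6])cc1>>C[C:7]1(C)[S:9][O:5][C:8](c2ccc([N+](=O)[O-])cc2)=[CH:6]1`? C7-C6 and O5-C8 are the two new bonds, and no bond is broken outright. C7-S9 drops to a single bond, and C6-C8 drops to a double bond. S9-O5 is drawn as a single bond on both sides of the arrow.

Where do these atoms sit in the two reactants? The sulfur-bearing reactant is a chain of three atoms: C7, S9 and O5. C7 carries two methyl groups and a double bond to S9, S9 bears a formal positive charge, and O5 bears a formal negative charge. The other reactant is a terminal alkyne. Its triple bond joins C6, which carries the hydrogen, to C8, which carries the nitrophenyl group.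

Which end meets which? The chain ends at C7 and O5. C7 bonds to C6, the carbon with the hydrogen, and O5 bonds to C8, the carbon with the nitrophenyl group. The nitrophenyl group therefore stands next to the ring oxygen in the product, and both methyl groups remain on C7.

What does the product look like as drawn? It has a ring of five atoms, running C7, S9, O5, C8, C6 and back to C7. C6-C8 is the ring's one double bond, and C7 now has four single bonds. S9 and O5 carry no formal charge in this ring.

How is the step built? C7-C6 and O5-C8 form in the same step, and at the transition state the reacting atoms form a ring of five atoms.

How high is this saddle point?

Each number in a solvent rests on single points at the gas-phase geometries, in electronic energy at B3LYP-D3(BJ)/def2-SVP, and is set against the gas phase; the barrier is counted from the complex of the two partners; up to 0.5 kcal/mol counts as about the same.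

For this step the calculation finds a barrier of 20.8 kcal/mol in the gas phase.

Acetonitrile lowers the barrier by 0.2 kcal/mol in the conductor-like model and lowers it by 0.7 kcal/mol in SMD: the first counts as about the same as in the gas phase.

Toluene lowers the barrier by 0.1 kcal/mol in the conductor-like model and lowers it by 0.5 kcal/mol in SMD: both count as about the same as in the gas phase.

In the conductor-like model the barrier comes out about the same in acetonitrile and in toluene: 0.1 kcal/mol apart.

By charge is meant the IAO charge.

The labelled atoms are, as drawn, C7, S9 and O5 of the sulfur-bearing reactant and C6 and C8 of the alkyne; at them C7-C6 and O5-C8 form, C7-S9 drops to a single bond and C6-C8 drops to a double bond.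

The labelled atoms bear 0.28 e less charge, whatever its sign, at the transition state than at the reactant end of the path.

Of every 100 steps computed alike whose labelled atoms bear over 0.10 e less charge, signs aside, at the transition state, acetonitrile in the conductor-like model lowers the barrier in 31, leaves it about the same in 35 and raises it in 34: this step is one of the 35 with about the same barrier; in SMD acetonitrile lowers this step's barrier. On the same geometries the more reliable ωB97M-V/def2-TZVP gives this step a gas-phase barrier of 28.6 kcal/mol.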